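I start from the drawing: `[CH3:9][OH:3].CCC[CH:8]=[O:7]>>[CH2:9]=[O:3].CCC[CH2:8][OH:7]`. C9 is a methyl carbon. It bears the hydroxyl oxygen O3, and O3 bears H3. C8 is an aldehyde carbon. It bears a propyl chain, one hydrogen and the carbonyl oxygen O7. The step drawn here, read from left to right, is an uncatalysed transfer of two hydrogens from an alcohol to a carbonyl group.

I list the changes. H9-C9 breaks. O3-H3 breaks. H9-C8 forms. H3-O7 forms. C9-O3 rises to a double bond. C8-O7 drops to a single bond.

Now I set out what one would expect from these structures. The forecaster pictured both hydrogens moving through one cyclic transition state. It reasoned that H9 would travel as a hydride and H3 as a proton. No catalyst would polarize either partner. The forecaster expected H9-C9 to stretch almost to breaking. Negative charge should build on a weakly stabilized carbon. The forecaster thought that the moving proton would keep the cost under that of a pure hydride shift.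

The far end gets the same treatment. The forecaster argued that formaldehyde would lack an alkyl group to feed its double bond. Butanal should give up a carbonyl stabilized by its propyl chain. The forecaster assumed that the two alcohols would be comparably stable. It concluded that moving the double bond to the unsubstituted carbon would cost energy.

I need an energy now. Unless something else is named, an energy here is an electronic energy at ωB97M-V/def2-TZVP on geometries from B3LYP-D3(BJ)/def2-SVP in the gas phase, and a barrier is counted from the separated molecules.

I go to the saddle point. For this step the calculation gives a 31.4 kcal/mol barrier in electronic energy above the separated molecules at ωB97M-V/def2-TZVP//B3LYP-D3(BJ)/def2-SVP in the gas phase. The blind forecast of 44.0 kcal/mol for the barrier in electronic energy above the separated molecules at ωB97M-V/def2-TZVP//B3LYP-D3(BJ)/def2-SVP in the gas phase lies 12.6 kcal/mol over the calculated value.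

I keep the geometries and change the method. Keeping the structures of the saddle point and of the minima on both sides as B3LYP-D3(BJ)/def2-SVP gave them, the barrier in electronic energy above the separated molecules in the gas phase is 23.1 kcal/mol at B3LYP-D3(BJ)/def2-SVP, 30.5 kcal/mol at M06-2X/6-311+G(d,p), 24.0 kcal/mol at PBE0-D3(BJ)/def2-TZVP, 26.9 kcal/mol at ωB97X-D/def2-SVP and 31.4 kcal/mol at ωB97M-V/def2-TZVP.

I take the shifts one at a time. Set against B3LYP-D3(BJ)/def2-SVP, ωB97X-D/def2-SVP//B3LYP-D3(BJ)/def2-SVP raises the barrier, counted from the separated molecules, by 3.8 kcal/mol, both in electronic energy in the gas phase. On to the second. Set against B3LYP-D3(BJ)/def2-SVP, M06-2X/6-311+G(d,p)//B3LYP-D3(BJ)/def2-SVP raises the barrier, counted from the separated molecules, by 7.4 kcal/mol, both in electronic energy in the gas phase. One remains. Set against B3LYP-D3(BJ)/def2-SVP, PBE0-D3(BJ)/def2-TZVP//B3LYP-D3(BJ)/def2-SVP moves the barrier, counted from the separated molecules, by 0.9 kcal/mol, which counts as about the same, both in electronic energy in the gas phase.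

Now I follow the step to its end. The path closes with a 7.8 kcal/mol reaction energy in electronic energy between the minima at the two ends of the path at ωB97M-V/def2-TZVP//B3LYP-D3(BJ)/def2-SVP in the gas phase. The geometry's own method gives a 9.0 kcal/mol reaction energy in electronic energy between the minima at the two ends of the path at B3LYP-D3(BJ)/def2-SVP in the gas phase. The free molecules show a 6.2 kcal/mol reaction energy in electronic energy between the separate, relaxed molecules of the two sides at ωB97M-V/def2-TZVP//B3LYP-D3(BJ)/def2-SVP in the gas phase. The blind forecast of 6.0 kcal/mol for the reaction energy in electronic energy between the separate, relaxed molecules of the two sides at ωB97M-V/def2-TZVP//B3LYP-D3(BJ)/def2-SVP in the gas phase lies 0.2 kcal/mol under the calculated value and counts as a hit.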